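The ring of atoms in which the bonds change is read off the reaction `COC(=O)[C:6](C)=[N+:7]=[N-:3].N#C[C:1]#[CH:9]>>COC(=O)[C@@:6]1(C)[N:7]=[N:3][C:1](C#N)=[CH:9]1`: at the saddle point the reacting atoms C6, N7, N3, C1 and C9 form a ring of five.

Which two molecules meet? On the left stands the diazo compound `COC(=O)[C:6](C)=[N+:7]=[N-:3]`: C6 is double-bonded to N7, and N7 is double-bonded to the terminal nitrogen N3. N7 bears a formal positive charge and N3 a formal negative charge. Beside it stands the alkyne `[CH:9]#[C:1]C#N`, with a triple bond between C1 and C9. On the right stands the product `COC(=O)[C@]1(C)C=C(C#N)N=N1`, a neutral molecule with a five-membered ring.

The step drawn here, read from left to right, is a 1,3-dipolar cycloaddition of a diazo compound to an alkyne.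

Which bonds are new? Two bonds form, each between the two molecules: C6-C9 forms and N3-C1 forms. Each end of the diazo unit thus gains a bond to one carbon of the alkyne, carbon C6 to carbon C9 and nitrogen N3 to carbon C1. No bond is lost in the step.

What happens to the bonds that remain? C6-N7 drops to a single bond. C9-C1 drops to a double bond, the one carbon-carbon double bond of the ring in the product. Between N7 and N3 a double bond is drawn on both sides of the arrow, and the formal charges on these two atoms are gone in the product.

What do the reacting atoms carry? C6 bears a methyl group and a methyl ester group, whose carbonyl carbon is bonded directly to C6, and it bears no hydrogen. C1 bears the cyano group, attached through the cyano carbon. C9 bears one hydrogen: it is the terminal carbon of the alkyne. N7 and N3 carry no substituent.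

What does C6 become? In the product it is a ring carbon with four single bonds, to N7, C9, the methyl group and the ester group, and it is a stereocentre. C9 keeps its hydrogen and C1 keeps its cyano group. N3 stands in the ring between N7 and C1.

Counted from the complex of the two partners, the energies are electronic, at B3LYP-D3(BJ)/def2-SVP in the gas phase; how far a bond has come is measured by the share made of its change in Wiberg bond order from end to end of the path. The step has a barrier of 17.9 kcal/mol and a reaction energy of -35.2 kcal/mol. The saddle point in numbers: C6-C9 2.11 Å (bond order 0.36) and N3-C1 2.43 Å (bond order 0.21).

The 233 steps of its class, computed alike, have a median of 27% for how far the two forming bonds have come at the saddle point, and eight of ten lie between 23% and 30%; here it is 28% on the mean: this step lies inside that span. Halved at the median of their reaction energies, -44.0 kcal/mol, these steps show a median of 25% at the saddle points of the more downhill half and of 28% in the other half: in this class the bonds have come less far at the saddle points of the more downhill steps; this step is of the less downhill half. From class to class: of the 87 classes computed alike, the third whose median reaction energies are the most downhill (-107.9 kcal/mol to -31.5 kcal/mol) has its classes' saddle points at a median of 27%, the middle third 39%, the third at the uphill end (-9.5 kcal/mol to +39.7 kcal/mol) 51%; this step's class, at -44.0 kcal/mol, is of the first third; for related steps textbooks know this direction, the more downhill the earlier the saddle point, as the Hammond postulate. A next step of this step's class has 4 points to allow for around the class's median: eight of ten or more of its steps keep within that; less far the more downhill that next step is. With the geometries unchanged, a better level, ωB97M-V/def2-TZVP, gives this step a reaction energy of -42.7 kcal/mol. At ωB97M-V/def2-TZVP the median reaction energy for this step's class would be about -49 kcal/mol in place of -44.0 kcal/mol.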